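`O=[C:5]1[CH2:6][C@@:3](c2cccnc2)(C(F)(F)F)[O:2]1`

Study notes on the ring that loses carbon dioxide. Start with the atoms around the ring. C3 carries a trifluoromethyl group and a pyridine ring, and it is also bonded to the ring oxygen O2 and to the methylene carbon C6, so it has four neighbours and no hydrogen. C3 is also a stereocentre as drawn. C6 has two hydrogens and stands between C3 and the carbonyl carbon C5. C5 bears an unlabelled oxygen outside the ring, and O2 links C5 back to C3. Walking round gives a four-membered ring with an ester group built into it. The pyridine ring and the trifluoromethyl group are substituents on that ring, and none of their atoms is labelled.

The reaction as drawn: `O=[C:5]1[CH2:6][C@@:3](c2cccnc2)(C(F)(F)F)[O:2]1>>O=[C:5]=[O:2].FC(F)(F)[C:3](c1cccnc1)=[CH2:6]`. The left side is one molecule and the right side is two: carbon dioxide, `O=[C:5]=[O:2]`, and the alkene `[CH2:6]=[C:3](c1cccnc1)C(F)(F)F`. Matching labels across the arrow, C6-C5 breaks and C3-O2 breaks, so the ring opens at two opposite edges. C6-C3 rises to a double bond, which gives an alkene with a methylene end at C6 and both substituents on C3. O2-C5 rises to a double bond, and C5 then has just its two oxygens as neighbours. No hydrogen moves anywhere in this step, and C3 stops being a stereocentre. How high is the barrier for taking this ring apart?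

Each number in a solvent rests on single points at the gas-phase geometries, in electronic energy at B3LYP-D3(BJ)/def2-SVP, and is set against the gas phase; the barrier is counted from the minimum at the reactant end of the path; up to 0.5 kcal/mol counts as about the same. The calculation gives this fragmentation a barrier of 38.2 kcal/mol in the gas phase. The pyridine nitrogen carries no label and keeps its ring bonds on both sides of the arrow. In acetonitrile the conductor-like model lowers the barrier by 1.6 kcal/mol and SMD lowers it by 1.3 kcal/mol. In toluene the conductor-like model lowers the barrier by 0.8 kcal/mol and SMD lowers it by 0.6 kcal/mol. In the conductor-like model the barrier comes out 0.8 kcal/mol lower in acetonitrile than in toluene. Charges are IAO charges. The labelled atoms are O2, C3, C5 and C6 as drawn, the atoms of the ring itself: C6-C5 and C3-O2 break there, while C6-C3 and O2-C5 each rise to a double bond. The labelled atoms bear 0.23 e more charge, whatever its sign, at the transition state than at the reactant end of the path. Of every 100 steps computed alike whose labelled atoms bear over 0.10 e more charge, signs aside, at the transition state, acetonitrile in the conductor-like model lowers the barrier in 64, leaves it about the same in 20 and raises it in 16: this step is one of the 64 with the lower barrier; in SMD acetonitrile lowers this step's barrier.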